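`COC(=O)c1ccc(-n2ncnn2)cc1` is a five-membered ring of four nitrogen atoms and one carbon atom. The labelled step is `COC(=O)c1ccc(-[n:1]2[n:6][cH:5][n:7][n:9]2)cc1>>COC(=O)c1ccc([N-:1][N+:6]#[CH:5])cc1.[N:7]#[N:9]`, and its ring atoms run in the order N1, N6, C5, N7, N9. N1 carries a benzene ring with a methyl ester in the para position. C5 carries a single hydrogen. N7 and N9 have no substituent. The step drawn here, read from left to right, is a loss of dinitrogen from a 2-substituted tetrazole to a nitrile imine. C5-N7 and N1-N9 break, and N7 and N9 leave as one molecule. N1, N6 and C5 remain on the aryl ring as a chain, drawn with a positive charge on N6 and a negative charge on N1.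

From these structures the forecaster reasoned that the strong triple bond of dinitrogen would be the driving force. It expected that gain to be offset by the loss of the intact ring and by a high-energy, charge-separated dipole. With hydrogen on C5, the dipole would receive no extra stabilisation at its carbon end, so the products should lie clearly above the reactant. The para ester should slightly stabilise the negative charge on N1, which would lower both barrier and reaction energy a little. The forecaster reasoned that a thermal loss of dinitrogen from such a ring would need strong heating. The forecaster expected the reaction energy to stay beneath the barrier because the new triple bond would pay back a large part of the cost of destroying the ring.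

How high is the saddle point? For that question, energies are given in electronic energy at ωB97M-V/def2-TZVP//B3LYP-D3(BJ)/def2-SVP in the gas phase and a barrier is counted from the reactant at its lowest located minimum, unless something else is named. On that footing the calculation finds a 47.1 kcal/mol barrier at ωB97M-V/def2-TZVP//B3LYP-D3(BJ)/def2-SVP in the gas phase, in electronic energy, above the reactant at its lowest located minimum. The blind forecast of 43.0 kcal/mol for the barrier in electronic energy above the reactant at its lowest located minimum at ωB97M-V/def2-TZVP//B3LYP-D3(BJ)/def2-SVP in the gas phase proved 4.1 kcal/mol too low.

The minimum at the reactant end of the path is a starting point of its own, and from there the count gives a 47.1 kcal/mol barrier at ωB97M-V/def2-TZVP//B3LYP-D3(BJ)/def2-SVP in the gas phase, in electronic energy, above the minimum at the reactant end of the path.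

Now the geometries stay fixed and the level changes: the barrier in electronic energy above the reactant at its lowest located minimum in the gas phase, always with the saddle point and the minima on both sides as optimised at B3LYP-D3(BJ)/def2-SVP, comes to 39.4 kcal/mol at B3LYP-D3(BJ)/def2-SVP, 39.2 kcal/mol at B3LYP/6-31G(d), 39.5 kcal/mol at B3LYP-D3(BJ)/6-31G(d), 46.0 kcal/mol at M06-2X/def2-TZVP and 47.1 kcal/mol at ωB97M-V/def2-TZVP. Each value can also be set against the level that built the geometries. In one comparison, with B3LYP-D3(BJ)/def2-SVP as the reference, B3LYP/6-31G(d)//B3LYP-D3(BJ)/def2-SVP moves the barrier, counted from the reactant at its lowest located minimum, by no more than 0.2 kcal/mol, in electronic energy in the gas phase: the two values count as about the same. In another, with B3LYP-D3(BJ)/def2-SVP as the reference, B3LYP-D3(BJ)/6-31G(d)//B3LYP-D3(BJ)/def2-SVP moves the barrier, counted from the reactant at its lowest located minimum, by no more than 0.1 kcal/mol, in electronic energy in the gas phase: the two values count as about the same. In the next, with B3LYP-D3(BJ)/def2-SVP as the reference, M06-2X/def2-TZVP//B3LYP-D3(BJ)/def2-SVP gives a barrier, counted from the reactant at its lowest located minimum, that is 6.6 kcal/mol higher, in electronic energy in the gas phase.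

The step closes with a reaction energy of 18.0 kcal/mol at B3LYP-D3(BJ)/def2-SVP in the gas phase, in electronic energy, between the minima at the two ends of the path. The calculation also has a reaction energy of 19.5 kcal/mol at ωB97M-V/def2-TZVP//B3LYP-D3(BJ)/def2-SVP in the gas phase, in electronic energy, between the minima at the two ends of the path. The separate molecules give a reaction energy of 21.1 kcal/mol at ωB97M-V/def2-TZVP//B3LYP-D3(BJ)/def2-SVP in the gas phase, in electronic energy, between the separate, relaxed molecules of the two sides. The blind forecast of 18.0 kcal/mol for the reaction energy in electronic energy between the separate, relaxed molecules of the two sides at ωB97M-V/def2-TZVP//B3LYP-D3(BJ)/def2-SVP in the gas phase proved 3.1 kcal/mol too low.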